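Which bonds have to be made and broken in `N#C[C:6]#[C:3]C#N.C[BH:4]C>>C[B:4](C)/[C:6](C#N)=[CH:3]/C#N`?

C6-B4 and C3-H4 have to be made, and B4-H4 has to be broken. The step drawn here, read from left to right, is a hydroboration of an alkyne by a free monomeric borane, boron and hydrogen adding to one side over four centres. The alkyne is `N#C[C:6]#[C:3]C#N`, a chain in which C6 and C3 are joined by the triple bond and each carries one cyano group. The borane is `C[BH:4]C`: B4 bears two methyl groups and H4. The product `C[B:4](C)/[C:6](C#N)=[CH:3]/C#N` is one molecule built from both partners. H4 passes from B4 to C3. C6 bears B4 and a cyano group, and C3 bears the former H4 and a cyano group. C6-C3 is a double bond in the product, where the alkyne has a triple bond. B4 ends with three carbon neighbours, C6 and the two methyl carbons. As drawn, the two cyano groups stand on one side of the double bond, B4 and H4 on the other.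

Reaction energies are differences between the separate, relaxed molecules of the two sides; electronic energies in the gas phase are used throughout; one set of geometries, optimised at B3LYP-D3(BJ)/def2-SVP, serves both levels. From B3LYP/def2-SVP to B3LYP-D3(BJ)/def2-SVP this step's reaction energy goes from -49.9 kcal/mol to -56.0 kcal/mol; that is a shift of -6.1 kcal/mol. Among the 104 steps counted for this class, the median shift is -5.3 kcal/mol and eight of ten fall between -8.0 kcal/mol and -4.2 kcal/mol; among those counted, this step lies inside that span. As to a further step of the class, the class's rule gives that step's reaction energy at B3LYP-D3(BJ)/def2-SVP as the one at B3LYP/def2-SVP less 5.3 kcal/mol, give or take 2.7 kcal/mol (how far that span reaches from its median); what the margin covers is the shift's spread among the counted steps, not the error of either level. Applied to this step, the rule turns -49.9 kcal/mol into -55.2 kcal/mol (less 5.3 kcal/mol), where B3LYP-D3(BJ)/def2-SVP gives -56.0 kcal/mol, a gap of 0.8 kcal/mol, inside the margin.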